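In `O=[C:6]=[CH2:2].FC(F)[C:8]#[CH:9]>>O=[C:6]1[CH2:2][CH:9]=[C:8]1C(F)F`, C6 carries the oxygen of a carbonyl group and is double-bonded as well to C2, a methylene end with two hydrogens; C8 carries a difluoromethyl group, and C9, at the other end of the triple bond, carries one hydrogen. The step drawn here, read from left to right, is a [2+2] cycloaddition of a ketene with an alkyne to a cyclobutenone. The ketene `[CH2:2]=[C:6]=O` reacts at its C2-C6 double bond and the alkyne `[CH:9]#[C:8]C(F)F` at its C8-C9 triple bond. Two bonds form between the molecules: C2-C9 joins the methylene end to the hydrogen-bearing alkyne carbon, and C6-C8 joins the carbonyl carbon to the carbon with the difluoromethyl group. C2-C6 drops to a single bond, and C8-C9 drops to a double bond. The new ring of the product `O=[C:6]1[CH2:2][CH:9]=[C:8]1C(F)F` holds four carbons: C6 is its ketone carbon, C2 its methylene, and C8 and C9 the ends of its double bond.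

The two barriers are taken from the separated molecules; one level serves throughout, B3LYP-D3(BJ)/def2-SVP, for geometries and harmonic frequencies too; free energies are for ideal gases at 1 atm each, 298.15 K; in this class two molecules meet at the saddle point. A Gibbs free energy of activation adds to the electronic barrier the changes in zero-point energy, thermal enthalpy and, times minus the temperature, entropy. In free energy the barrier of this step reads 36.9 kcal/mol, in electronic energy 24.3 kcal/mol: they differ by the correction, +12.6 kcal/mol. The entropy term alone comes to +11.9 kcal/mol: at the saddle point two molecules move as one unit, and free motion has turned into vibration. The class is counted over 102 steps: their median correction is +12.4 kcal/mol, and four in five of them fall between +10.4 kcal/mol and +14.0 kcal/mol; the step told here lies inside that range. For a further step of the class: its electronic barrier plus 12.4 kcal/mol, margin 2.0 kcal/mol: enough in at least four of five counted steps. On this step the rule predicts 36.7 kcal/mol, the calculation finds 36.9 kcal/mol, 0.2 kcal/mol away, inside the margin.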